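The question is how high the barrier of this step lies, and what that number depends on. The reaction as drawn is `CC(C)(F)[CH:6]=[O+:9][BH3-:7]>>CC(C)(F)[CH2:6][O:9][BH2:7]`. C6 carries one hydrogen and a carbon that bears a fluorine and two methyl groups. O9 joins C6 to B7, and B7 carries three hydrogens, one of them H7. The left side has a positive formal charge on O9, a negative one on B7, and a double bond C6-O9.

As drawn, from left to right, this step is a hydride shift from boron to carbon in the Lewis adduct of a borane and a carbonyl compound.

On the right side both formal charges are gone. H7-C6 forms and B7-H7 breaks, while C6-O9 drops to a single bond.

The forecaster reasoned that coordination to boron had pulled the carbonyl electrons toward O9. It reasoned that C6 would therefore carry a substantial positive charge. The forecaster expected an easy shift, with the hydride delivered to a neighbouring activated carbon. It judged that the fluorine would make C6 more electrophilic and that the tertiary group would slightly destabilize the tight transition state. The forecaster concluded that these two effects should roughly cancel. For the overall energy change, the forecaster expected a downhill step. It reasoned that a boron-hydrogen bond and a carbonyl pi bond would be exchanged for a strong carbon-hydrogen bond and a full boron-oxygen bond. It thought that the product would also relieve the charge separation of the adduct.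

Now for the numbers. Barriers are counted from the reactant at its lowest located minimum; unless something else is named they are given in electronic energy, in the gas phase, at ωB97M-V/def2-TZVP//B3LYP-D3(BJ)/def2-SVP.

The saddle point stands at a 12.9 kcal/mol barrier in electronic energy above the reactant at its lowest located minimum at ωB97M-V/def2-TZVP//B3LYP-D3(BJ)/def2-SVP in the gas phase. The blind forecast of 8.0 kcal/mol for the barrier in electronic energy above the reactant at its lowest located minimum at ωB97M-V/def2-TZVP//B3LYP-D3(BJ)/def2-SVP in the gas phase lies 4.9 kcal/mol under the calculated value.

The minimum at the end of the path offers a starting point of its own, and there the count gives a 12.9 kcal/mol barrier in electronic energy above the minimum at the reactant end of the path at ωB97M-V/def2-TZVP//B3LYP-D3(BJ)/def2-SVP in the gas phase.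

Turning to the level of theory, on the geometries optimised at B3LYP-D3(BJ)/def2-SVP, the saddle point's and those of the minima on both sides, the barrier in electronic energy above the reactant at its lowest located minimum in the gas phase comes to 14.4 kcal/mol at B3LYP-D3(BJ)/def2-SVP, 14.7 kcal/mol at B3LYP/6-31G(d), 13.6 kcal/mol at M06-2X/6-31G(d), 13.1 kcal/mol at ωB97X-D/def2-TZVP and 12.9 kcal/mol at ωB97M-V/def2-TZVP.

Each of these can then be set against the level that produced the geometries. In electronic energy in the gas phase, the change from B3LYP-D3(BJ)/def2-SVP to B3LYP/6-31G(d)//B3LYP-D3(BJ)/def2-SVP moves the barrier, counted from the reactant at its lowest located minimum, by 0.3 kcal/mol, which counts as about the same. Likewise, in electronic energy in the gas phase, the change from B3LYP-D3(BJ)/def2-SVP to M06-2X/6-31G(d)//B3LYP-D3(BJ)/def2-SVP moves the barrier, counted from the reactant at its lowest located minimum, by 0.8 kcal/mol, which counts as about the same. In the last of the three comparisons, in electronic energy in the gas phase, the change from B3LYP-D3(BJ)/def2-SVP to ωB97X-D/def2-TZVP//B3LYP-D3(BJ)/def2-SVP lowers the barrier, counted from the reactant at its lowest located minimum, by 1.3 kcal/mol.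

The step leads to the alkoxyborane `BOCC(C)(C)F`.

The step shows a -41.8 kcal/mol reaction energy in electronic energy between the minima at the two ends of the path at ωB97M-V/def2-TZVP//B3LYP-D3(BJ)/def2-SVP in the gas phase.

It also shows a -41.4 kcal/mol reaction energy in electronic energy between the minima at the two ends of the path at B3LYP-D3(BJ)/def2-SVP in the gas phase.

The calculation adds a -42.3 kcal/mol reaction energy in electronic energy between the separate, relaxed molecules of the two sides at ωB97M-V/def2-TZVP//B3LYP-D3(BJ)/def2-SVP in the gas phase.

The blind forecast of -38.0 kcal/mol for the reaction energy in electronic energy between the separate, relaxed molecules of the two sides at ωB97M-V/def2-TZVP//B3LYP-D3(BJ)/def2-SVP in the gas phase lies 4.3 kcal/mol over the calculated value.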